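The bonds that change in `O=[S:7]1(=O)[CH2:9][C:6](F)=[C:3](Cl)[CH2:8]1>>O=[S:7]=O.F[C:6](=[CH2:9])[C:3](Cl)=[CH2:8]` are C9-S7, C8-S7, C9-C6, C3-C8 and C6-C3. As drawn, from left to right, this step is a cheletropic loss of sulfur dioxide from a 3-sulfolene to a diene. The reactant `O=[S:7]1(=O)[CH2:9][C:6](F)=[C:3](Cl)[CH2:8]1` is a five-membered ring whose atoms run S7, C9, C6, C3, C8 and back to S7. S7 is the ring's sulfur atom, and it has four bonded neighbours: the carbon atoms C9 and C8, and two oxygen atoms, each drawn with a double bond. C9 and C8 are methylene carbons, each with two hydrogen atoms. C6 and C3 share the one carbon-carbon double bond of the ring, and neither bears hydrogen. C6 carries fluorine and C3 carries chlorine, so the two methylene carbons are distinct as drawn: C9 is bonded to the fluorine-bearing carbon, C8 to the chlorine-bearing carbon. Two bonds break in this step, C9-S7 and C8-S7, and both of them end at the sulfur atom. No bond forms between atoms that were unbonded in the reactant. S7 departs with its two oxygen atoms as sulfur dioxide, `O=S=O`. The four carbon atoms stay linked as an open chain. C9-C6 and C3-C8 each rise to a double bond, and C6-C3 drops to a single bond. The ring is gone, and the diene `[CH2:9]=[C:6](F)[C:3](=[CH2:8])Cl` has a double bond at each end of the chain, with fluorine on C6 and chlorine on C3 at its two inner positions. The carbon-fluorine, carbon-chlorine, carbon-hydrogen and sulfur-oxygen bonds remain as drawn. Electronic energies in the gas phase, barriers from the reactant at its lowest located minimum; both levels on geometries from B3LYP-D3(BJ)/def2-SVP. The barrier of this step: 19.5 kcal/mol at B3LYP-D3(BJ)/def2-SVP; 25.4 kcal/mol at B3LYP-D3(BJ)/def2-TZVP; the move, +5.9 kcal/mol. Its class, 477 steps computed alike, has a median of +5.2 kcal/mol for that change, with eight of ten from +3.7 kcal/mol to +6.3 kcal/mol: this step lies inside that span. What to allow for on a next step of this class computed alike: 1.5 kcal/mol around the barrier at B3LYP-D3(BJ)/def2-SVP with the class's median added, as in eight of ten or more of these steps. For this step too the sum came within the allowance: 24.7 kcal/mol, 0.7 kcal/mol from its barrier at B3LYP-D3(BJ)/def2-TZVP. B3LYP-D3(BJ)/def2-TZVP puts this step's barrier too low: on the same geometries ωB97M-V/def2-TZVP gives 34.0 kcal/mol.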